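In `CC[N:6]=[N+:3]=[N-:5].CC[C:4](C)=[CH2:2]>>CC[N:6]1[N:3]=[N:5][C@@:4](C)(CC)[CH2:2]1`, the bonds that have to be made are N6-C2 and N5-C4. N6-N3 drops to a single bond, and C2-C4 drops to a single bond. As drawn, from left to right, this step is a 1,3-dipolar cycloaddition of an azide to an alkene. The left side holds two molecules. Ethyl azide is a chain of three nitrogens: N6 carries the ethyl group, N3 in the middle bears the formal positive charge, and the terminal N5 bears the formal negative charge. The alkene has its double bond between C2, a methylene end with two hydrogens, and C4, which carries a methyl group and an ethyl group. The right side holds one molecule, a five-membered ring of three nitrogens and two carbons, running N6, N3, N5, C4, C2 and back to N6. The new N6-C2 bond joins the ethyl-bearing nitrogen to the methylene end, and the new N5-C4 bond joins the terminal nitrogen to the carbon with the methyl and ethyl groups. The formal charges of N3 and N5 are gone, and the one double bond of the ring lies between these two atoms. C4 now has four different neighbours, N5, C2, the methyl group and the ethyl group, and the product is drawn with one configuration at this stereocentre. The geometries come from B3LYP-D3(BJ)/def2-SVP and stay the same at both levels; by reaction energy is meant the difference between the separate, relaxed molecules of the two sides; the energies are electronic, in the gas phase. For this step the calculation gives a reaction energy of -29.2 kcal/mol at B3LYP-D3(BJ)/def2-SVP and of -22.1 kcal/mol at B3LYP-D3(BJ)/def2-TZVP; that is a shift of +7.1 kcal/mol. In this class, with 636 steps counted, the median shift is +6.8 kcal/mol, with eight of ten between +6.1 kcal/mol and +8.1 kcal/mol; this step, one of those counted, lies inside that span. For a further step of this class, its reaction energy at B3LYP-D3(BJ)/def2-SVP plus 6.8 kcal/mol stands for the one at B3LYP-D3(BJ)/def2-TZVP, usually to within 1.3 kcal/mol, that span's farthest reach from its median; the margin is on the shift between the two levels alone, not on how accurate either level is. For this step the rule yields -29.2 kcal/mol plus 6.8 kcal/mol, that is -22.4 kcal/mol, where B3LYP-D3(BJ)/def2-TZVP gives -22.1 kcal/mol, a gap of 0.3 kcal/mol, inside the margin.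

How often such an estimate holds was counted on some computed cases of the class; for further cases it may hold less often.

On the same geometries the more reliable ωB97M-V/def2-TZVP gives this step a reaction energy of -32.0 kcal/mol.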